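What happens, bond by bond, in the step `C[Se:8]c1cccc(Cl)c1.C[C:5](=[O:6])[O:1][OH:7]>>C[Se@@:8](c1cccc(Cl)c1)=[O:7].C[C:5]([OH:6])=[O:1]`, and how high is its barrier?

The frontier orbitals belong to two molecules: partner A is `C[Se:8]c1cccc(Cl)c1`, which bears Se8, and partner B is `C[C:5](=[O:6])[O:1][OH:7]`, which bears O1, H7, C5, O6 and O7. On the occupied side the calculation places the HOMO of partner A at -5.8 eV at B3LYP-D3(BJ)/def2-SVP and the HOMO of partner B at -7.8 eV at B3LYP-D3(BJ)/def2-SVP. On the empty side stand the LUMO of partner A at -0.6 eV at B3LYP-D3(BJ)/def2-SVP and the LUMO of partner B at -0.4 eV at B3LYP-D3(BJ)/def2-SVP. Which occupied orbital lies closer to the empty orbital of the other molecule? The gap from the HOMO of partner A to the LUMO of partner B at B3LYP-D3(BJ)/def2-SVP, 5.4 eV, is smaller than the gap from the HOMO of partner B to the LUMO of partner A at B3LYP-D3(BJ)/def2-SVP, 7.2 eV.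

The step drawn here, read from left to right, is an oxidation of a selenide to the selenoxide by a peracid.

Now the drawn structures. Se8 carries a methyl group and a chlorophenyl ring. O7 is bonded to O1 and H7, and C5 carries a methyl group, O1 and O6. Two bonds form, Se8-O7 and H7-O6, and two break, O7-H7 and O7-O1. In the drawing, C5-O6 drops to a single bond and O1-C5 rises to a double bond, so H7 ends on O6 of the carboxylic acid. This leaves three questions open. Does the path pass through an intermediate? Which bonds move first? Which way does charge shift as the two molecules meet?

On the first question, the path has a single stage. For the other two, by bond order is meant the Wiberg bond order in the IAO basis, by charge the IAO charge, at B3LYP-D3(BJ)/def2-SVP. The selenium atom goes from 0.21 e on Se8 at the reactant end of the path to 0.47 e on Se8 at the transition state. The oxygen atom that moves to it goes from -0.34 e on O7 at the reactant end of the path to -0.46 e on O7 at the transition state.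

What does the saddle point look like? The optimised structure has lengths of 2.28 Å for Se8-O7 and 1.70 Å for H7-O6 and 1.00 Å for O7-H7 and 1.79 Å for O7-O1. For comparison, the path opens with an O7-O1 distance of 1.43 Å at the reactant end of the path and an O7-H7 distance of 0.99 Å.

How far has each bond come? Se8-O7 has covered 37% of the way to its product bond order at the transition state, and O7-O1 has covered 44% of the way to its product bond order. H7-O6 has covered 10% of the way to its product bond order, and O7-H7 has covered 7% of the way to its product bond order. Which of the two new bonds has come further? At the transition state, Se8-O7 is further along than H7-O6, because the bond order of Se8-O7 at the transition state, 0.41, is larger than that of H7-O6, 0.13. Along the reaction coordinate, along the path O7-H7 lags behind O7-O1, and along the path H7-O6 and O7-H7 change together.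

Which motion carries the system across the saddle point? The structure has a single imaginary frequency of 277i cm-1. In that mode, O7-O1 makes up 50% of the stretching of the four forming and breaking bonds in the imaginary mode, and Se8-O7 makes up 47% of the stretching of the four forming and breaking bonds in the imaginary mode.

Where between reactant and product does this structure lie? The transition state is early, and on average the four forming and breaking bonds stand at 24% of their change in bond order at the transition state.

How high is the climb, and where does the step end? For the energies, here the level is ωB97M-V/def2-TZVP//B3LYP-D3(BJ)/def2-SVP in the gas phase, energies are told in electronic energy and a barrier is measured from the complex of the two partners, save where something else is named. The calculation gives a barrier that comes to 22.1 kcal/mol above the complex of the two partners, in electronic energy at ωB97M-V/def2-TZVP//B3LYP-D3(BJ)/def2-SVP in the gas phase. The step closes with a reaction energy of -36.1 kcal/mol between the minima at the two ends of the path, in electronic energy at ωB97M-V/def2-TZVP//B3LYP-D3(BJ)/def2-SVP in the gas phase.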